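On seeing `O[NH:2][C@@H:9](O)[CH3:8]>>O/[N:2]=[CH:9]\O.[CH4:8]` the forecaster thought of a four-center elimination of methane.

What do the structures themselves show? In the reactant `[CH3:8][C@H:9](O)[NH:2]O`, N2 carries a hydroxyl group, H2 and C9. C9 carries a hydroxyl group, one hydrogen, N2 and the methyl carbon C8. N2 and C8 have no bond between them, and both hang on C9. On the product side stand `O/[CH:9]=[N:2]\O` and `[CH4:8]`: N2 and C9 are joined by a double bond, each keeps its hydroxyl group, and C8 has left with the former H2. So C8-H2 forms, N2-H2 breaks, C9-C8 breaks and C9-N2 rises to a double bond. At the transition state the reacting atoms form a ring of four atoms.

How high should the climb be? The forecaster reasoned that the extrusion of an alkane through a four-membered ring would be costly in itself. It argued that the hydrogen would have to migrate between two atoms with no bond between them. The forecaster reasoned that the carbon-carbon bond would be strong and nonpolar and would have no good way to become a leaving group. The forecaster argued that the two hydroxyl groups would lower the cost somewhat but would leave the basic picture unchanged. From these costs the forecaster inferred a figure for the barrier.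

What should the changing bonds look like at the saddle point? The forecaster expected the carbon-carbon bond C9-C8 to be stretched far by then. It expected the new bond C8-H2 to be substantially formed but still long.

Where should the saddle point lie along the path? The forecaster reasoned that carbon-carbon cleavage would dominate the reaction coordinate. It reasoned that this cleavage would have to be far advanced before the hydrogen could reach C8. The forecaster concluded that the saddle point would be late.

Now the calculation, and the height of the climb. Energies are given in electronic energy at M06-2X/def2-TZVP//B3LYP-D3(BJ)/def2-SVP in the gas phase, unless something else is named, and a barrier is counted from the minimum at the reactant end of the path. In the calculation, keeping the structures of the saddle point and of the minima on both sides as B3LYP-D3(BJ)/def2-SVP gave them, the barrier in electronic energy above the minimum at the reactant end of the path in the gas phase is 88.5 kcal/mol at B3LYP-D3(BJ)/def2-SVP, 92.6 kcal/mol at ωB97M-V/def2-TZVP and 93.3 kcal/mol at M06-2X/def2-TZVP. The blind forecast of 72.0 kcal/mol for the barrier in electronic energy above the minimum at the reactant end of the path at M06-2X/def2-TZVP//B3LYP-D3(BJ)/def2-SVP in the gas phase lies 21.3 kcal/mol under the calculated value.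

What separates the two ends of the path? The step as a whole comes out with a 1.7 kcal/mol reaction energy in electronic energy between the minima at the two ends of the path at M06-2X/def2-TZVP//B3LYP-D3(BJ)/def2-SVP in the gas phase.

Next, the bonds. For these, charges are IAO charges and bond orders are Wiberg bond orders in the IAO basis, at B3LYP-D3(BJ)/def2-SVP. The carbon-carbon bond that must break has C9-C8 at 1.53 Å at the reactant end of the path, and the optimised saddle point has C9-C8 at 2.19 Å at the transition state. The forecast of 2.15 Å for C9-C8 is 0.04 Å shorter than the calculated value and counts as a hit.

What of the bond that the methyl carbon gains? The saddle point shows C8-H2 at 1.53 Å. The forecast of 1.48 Å for C8-H2 is 0.05 Å shorter than the calculated value and counts as a hit. The finished methane has C8-H2 at 1.10 Å at the product end of the path.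

And the bond that gives up the hydrogen? The structures along the path have N2-H2 at 1.02 Å at the reactant end of the path and N2-H2 at 1.31 Å at the transition state.

How is the electron count shared among the four ring atoms? The migrating hydrogen carries 0.24 e on H2 at the reactant end of the path and 0.30 e on H2 at the transition state. Nitrogen has -0.25 e on N2 at the reactant end of the path and -0.35 e on N2 at the transition state. The carbon that keeps the hydroxyl group has 0.21 e on C9 at the reactant end of the path and 0.32 e on C9 at the transition state. The methyl carbon has -0.42 e on C8 at the reactant end of the path and -0.68 e on C8 at the transition state.

What do the bond orders say at the saddle point? The two bonds to the hydrogen stand at a C8-H2 bond order of 0.28 and an N2-H2 bond order of 0.39. The two bonds at C9 stand at a C9-C8 bond order of 0.32 and a C9-N2 bond order of 1.16. The bond order of C9-C8 at the transition state, 0.32, is smaller than that of N2-H2, 0.39.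

How far along the path, then, does the saddle point lie? C8-H2 has covered 29% of the way to its product bond order at the transition state, N2-H2 has covered 58% of the way to its product bond order and C9-C8 has covered 68% of the way to its product bond order. At the transition state, N2-H2 is further along than C8-H2, and C9-C8 is further along than C8-H2 at the transition state. The three forming and breaking bonds have made 51% of their change in bond order on average at the transition state. The blind forecast that the transition state would be late does not hold: the transition state is central.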